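Notes to self on the methyl shift in `C/[C:1](N)=[C:3](/N)[C:6](=O)[CH3:2]`, going to `C[C:1](N)([C:3](N)=[C:6]=O)[CH3:2]`.

Start with what sits where. C1 is an alkene carbon that carries a methyl group and an amino group. C3, its partner in the double bond, carries the second amino group and the acyl carbon C6. C6 bears the oxygen and the methyl carbon C2. In the product C2 sits on C1, which is now a saturated carbon with two methyl groups and an amino group, and C6 has only C3 and the oxygen as neighbours.

The bookkeeping: C2-C1 forms, C2-C6 breaks. C3-C1 drops to a single bond and C3-C6 rises to a double bond. The reacting atoms C1, C3, C6 and C2 make a ring of four atoms at the transition state. No hydrogen moves, and the amino groups stay where they are.

What would one say from the structures alone? The forecaster pictured the methyl carbon bonded to both its old and its new partner at once. It reasoned that such an arrangement is electronically poor, so the barrier should be very high. The forecaster judged the product to lie above the reactant in energy, so the transition state should come late and look like the product. It expected C2-C6 to lengthen and weaken first, with C2-C1 expected to consolidate only once the methyl had largely left C6. The forecaster thought that both changes would still belong to one continuous motion over one saddle, and that they would not split into separate stages.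

Now the computed path, from the reactant end. Conventions: the level is B3LYP-D3(BJ)/def2-SVP in the gas phase and the energies are given in electronic energy, unless something else is named; a barrier is counted from the minimum at the reactant end of the path. Also, the bond orders are of Wiberg's kind, in the IAO basis.

Look at the methyl carbon and its two partners near the start of the stretch: at 4% of the stretch of the path in which the bonds change the electronic energy at B3LYP-D3(BJ)/def2-SVP in the gas phase is 51.9 kcal/mol above the minimum at the reactant end of the path, with C2-C1 at 2.48 Å (bond order 0.02), C2-C6 at 1.66 Å (0.89).

Next thing to look at is the same pair of distances at the other end of the stretch, with C2 on the C1 side: at 98% of that stretch the energy is 43.4 kcal/mol, with C2-C1 at 1.71 Å (bond order 0.91), C2-C6 at 2.41 Å (0.03).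

Between those two points comes the top. Where does it lie? In the calculation the transition state lies at 46% of the stretch of the path in which the bonds change. The blind forecast that the transition state would be late does not hold: judged by how far the bond changes have come, the transition state is central.

How high is it? The climb comes out as a 73.9 kcal/mol barrier in electronic energy above the minimum at the reactant end of the path at B3LYP-D3(BJ)/def2-SVP in the gas phase. The single point on the same geometry gives a 75.2 kcal/mol barrier in electronic energy above the minimum at the reactant end of the path at ωB97M-V/def2-TZVP//B3LYP-D3(BJ)/def2-SVP in the gas phase. Against that height, the blind forecast of 58.0 kcal/mol for the barrier in electronic energy above the minimum at the reactant end of the path at B3LYP-D3(BJ)/def2-SVP in the gas phase lies 15.9 kcal/mol under the calculated value.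

Now the sequence of the two bonds to C2. For the new bond, C2-C1 is half changed at 55% of the stretch of the path in which the bonds change. For the old one, C2-C6 is half changed at 40% of that stretch. The blind forecast that C2-C6 would change before C2-C1 along the path has the numbers leaning in its favour: they put C2-C6 ahead, though not by enough on every measure for a firm call.

Last item, the number of stages along the path: the forecast that the path would run in one stage holds: the path has a single stage.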